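Let us put the step on the board as drawn: `Br[c:5]1[cH:1][cH:4]o[cH:3]1.O=C1C=C(Cl)C(=O)[CH:6]=[CH:2]1>>O=C1C=C(Cl)C(=O)[C@H:6]2[C@@H:4]3O[C@@H:3]([C:5](Br)=[CH:1]3)[C@@H:2]12`. We take the bromine-bearing partner to begin with. It is a five-membered ring with one oxygen. C5 carries the bromine and is bonded to C3 and C1. C3 and C4 each carry a hydrogen, and both are bonded to the ring oxygen. The other partner is a six-membered ring with two carbonyl groups. C6 and C2 each carry a hydrogen, and each is bonded to a carbonyl carbon. The chlorine stands on the other carbon-carbon double bond of that ring. Two bonds form, C4-C6 and C3-C2. C6-C2, C1-C4 and C3-C5 drop to single bonds, and C1-C5 rises to a double bond. The step drawn here, read from left to right, is a Diels-Alder reaction. In the calculation, the transition state is endo.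

Now, how high is the barrier of this saddle point? Which kind of energy do we quote, and from which zero do we count?

Unless something else is named, barriers are counted from the separated molecules and given in electronic energy, in the gas phase, at ωB97M-V/def2-TZVP//B3LYP-D3(BJ)/def2-SVP. The calculation gives a 12.8 kcal/mol barrier in electronic energy above the separated molecules at ωB97M-V/def2-TZVP//B3LYP-D3(BJ)/def2-SVP in the gas phase. Let us walk along the kinds of energy from there. Bringing in the zero-point term, we write a 13.8 kcal/mol barrier in electronic energy with zero-point energy above the separated molecules at ωB97M-V/def2-TZVP//B3LYP-D3(BJ)/def2-SVP in the gas phase. Enthalpy comes next, with a 13.3 kcal/mol barrier in enthalpy above the separated molecules at ωB97M-V/def2-TZVP//B3LYP-D3(BJ)/def2-SVP in the gas phase. Free energy then enters the board as a 27.5 kcal/mol barrier in free energy (harmonic, 1 atm) above the separated molecules at ωB97M-V/def2-TZVP//B3LYP-D3(BJ)/def2-SVP in the gas phase. Treating the low modes differently, we have a 28.3 kcal/mol barrier in free energy (low modes after Grimme, 1 atm) above the separated molecules at ωB97M-V/def2-TZVP//B3LYP-D3(BJ)/def2-SVP in the gas phase.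

One more choice remains for the free energies. The standard state of a free energy for dissolved molecules is the reference concentration at which each species is taken to stand. On that footing the harmonic treatment gives a 25.6 kcal/mol barrier in free energy (harmonic, 1 M) above the separated molecules at ωB97M-V/def2-TZVP//B3LYP-D3(BJ)/def2-SVP in the gas phase. The Grimme treatment gives a 26.4 kcal/mol barrier in free energy (low modes after Grimme, 1 M) above the separated molecules at ωB97M-V/def2-TZVP//B3LYP-D3(BJ)/def2-SVP in the gas phase.

So far our zero has been the separated molecules. What happens if the two partners start out as a complex? From that zero we write a 20.7 kcal/mol barrier in electronic energy above the complex of the two partners at ωB97M-V/def2-TZVP//B3LYP-D3(BJ)/def2-SVP in the gas phase. The free energy on the same footing appears as a 23.3 kcal/mol barrier in free energy (harmonic, 1 atm) above the complex of the two partners at ωB97M-V/def2-TZVP//B3LYP-D3(BJ)/def2-SVP in the gas phase. We can also compare the two zeros directly. Counted from the complex of the two partners the barrier in electronic energy at B3LYP-D3(BJ)/def2-SVP in the gas phase is 10.6 kcal/mol higher than counted from the separated molecules. The depth of the complex is no sharp number here: in a double-zeta basis close partners borrow each other's basis functions, and that lowers both the complex and the transition state by a few kcal/mol against the separated molecules.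

Where does the step lead? The path has a reaction energy of 0.5 kcal/mol in electronic energy between the minima at the two ends of the path at B3LYP-D3(BJ)/def2-SVP in the gas phase. The step has a reaction energy of -6.6 kcal/mol in electronic energy between the minima at the two ends of the path at ωB97M-V/def2-TZVP//B3LYP-D3(BJ)/def2-SVP in the gas phase.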